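In `CO[c:1]1[cH:4][cH:2]o[cH:7]1.COC(=O)[CH:5]=[O:8]>>COC(=O)[C@@H:5]1[C@H:2]2O[C@H:7]([C:1](OC)=[CH:4]2)[O:8]1` the bonds to be made are C2-C5 and C7-O8, and C2-C4, C1-C7 and C5-O8 each drop to a single bond. As drawn, from left to right, this step is a hetero-Diels-Alder reaction of a diene with a heterodienophile.

What are the two molecules? `CO[c:1]1[cH:4][cH:2]o[cH:7]1` is a furan with a methoxy group on C1. Its five-membered ring holds the carbons C1, C4, C2 and C7 and one oxygen, and that oxygen links C2 and C7. `COC(=O)[CH:5]=[O:8]` is methyl glyoxylate, in which C5 bears one hydrogen and the ester group and is double-bonded to O8.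

Where in the furan is the diene? It is the carbon chain C2, C4, C1, C7, drawn with double bonds between C2 and C4 and between C1 and C7. Its two ends, C2 and C7, each bear one hydrogen and the ring oxygen. Of the two inner carbons, C4 bears a hydrogen and C1 bears the methoxy group, so the methoxy group stands next to C7.

Which end meets which atom of the partner? C2 takes the carbon C5, and C7 takes the oxygen O8.

Which bond is left to change? C4-C1 rises to a double bond.

What is new in the product? In `COC(=O)[C@H:5]1[O:8][C@@H:7]2O[C@H:2]1[CH:4]=[C:1]2OC` the old ring oxygen bridges C2 and C7, and C5 and O8 span the same two carbons. C7 now bears two oxygens, and the methoxy group stands on a carbon of the new double bond.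

On geometries from B3LYP-D3(BJ)/def2-SVP throughout: electronic energies in the gas phase, with barriers from the separated molecules. 19.0 kcal/mol at B3LYP/def2-SVP, 11.7 kcal/mol at B3LYP-D3(BJ)/def2-SVP: this step's barrier moves by -7.3 kcal/mol between the two. Its class, 638 steps computed alike, has a median of -7.2 kcal/mol for that change, with eight of ten from -8.9 kcal/mol to -6.0 kcal/mol: this step lies inside that span. In eight of ten or more of these steps the class's median, added to the barrier at B3LYP/def2-SVP, gave the barrier at B3LYP-D3(BJ)/def2-SVP to within 1.7 kcal/mol: on a next step of the class computed alike allow for that much. Held against this step: the sum, 11.8 kcal/mol, lies 0.1 kcal/mol from the barrier at B3LYP-D3(BJ)/def2-SVP, 11.7 kcal/mol: inside the allowance.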